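Notes on one ring closure, for later. The forecaster could see the structures, the bonds that change, the level, the medium and what was asked. It could see no number of the calculation: no energy, no length, no bond order.

The step: `CC(=O)[C:2](/[CH:6]=[CH:8]/COC[CH:5]=[CH2:3])=[CH2:7]>>CC(=O)[C:2]1=[CH:6][C@@H:8]2COC[C@H:5]2[CH2:3][CH2:7]1`. The step drawn here, read from left to right, is an intramolecular Diels-Alder reaction.

Reading the left side: C2 carries the acetyl group, a double bond to C7 and a single bond to C6. C6 is double-bonded to C8. The four carbons C7, C2, C6 and C8 are the diene. From C8 a tether of a methylene, an ether oxygen and a second methylene runs to C5, and C5 is double-bonded to C3, the end of a vinyl group. Two bonds form, C8-C5 and C7-C3. C6-C2 rises to a double bond. C8-C6 drops to a single bond, C2-C7 drops to a single bond and C5-C3 drops to a single bond. The product as drawn has a five-membered ring with the oxygen in it, fused to a six-membered carbocycle that still carries the acetyl group.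

The forecaster reasoned that conjugation with the acetyl group would lower the diene's empty orbital. It judged the vinyl group to be an unactivated partner, so the electronic help should stay limited. The forecaster thought that the tether would give the main help by holding the two partners together. It expected the trans arrangement at the developing ring fusion to cost some energy too. The forecaster concluded with one figure for the barrier.

For the lengths, the forecaster reasoned that the short tether would hold C8 and C5 close from the outset. It expected C8-C5 to be the shorter forming bond at the transition state and C7-C3 the longer one, and it mistakenly thought the pull of the acetyl group would push the same way, though that pull makes C7 the more electrophilic end of the diene and so favours C7-C3. It guessed a figure for each of the two. The forecaster pictured partly formed bonds and a diene still close to its original geometry, and it judged the position of the transition state to be central.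

Now the calculation. The path runs in one stage. That leaves one saddle point to read.

Start with the forming bonds. The optimised structure of that saddle point has a C8-C5 distance of 2.27 Å at the transition state. The forecast of 2.15 Å for C8-C5 turned out 0.12 Å too short, which counts as a hit. Over at the other new bond, the same structure shows a C7-C3 distance of 2.29 Å. The forecast of 2.40 Å for C7-C3 turned out 0.11 Å too long, which counts as a hit. Side by side, C8-C5 at the transition state, 2.27 Å, and C7-C3, 2.29 Å, are about the same. For comparison, the far end of the path has a C8-C5 distance of 1.53 Å at the product end of the path and a C7-C3 distance of 1.54 Å.

How far have the bonds come? A convention for what comes next: by bond order is meant the Wiberg bond order in the IAO basis, by charge the IAO charge, at B3LYP-D3(BJ)/def2-SVP. At the saddle point the calculation has C8-C5 with a bond order of 0.28 at the transition state and C7-C3 with a bond order of 0.35. The bond order of C8-C5 at the transition state, 0.28, is smaller than that of C7-C3, 0.35. Along the old diene the same structure carries C6-C2 with a bond order of 1.29 at the transition state, C8-C6 with a bond order of 1.54 and C2-C7 with a bond order of 1.48. The vinyl end shows C5-C3 with a bond order of 1.56. Measured against the whole path, C8-C5 stands at 29% of its change in bond order, and C7-C3 stands at 34% of its change in bond order. The two forming bonds have made 32% of their change in bond order on average, with a synchronicity of 0.91 at the transition state. The blind forecast that the transition state would be central does not hold: the transition state is early.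

Energies now, and here too a convention: unless something else is named, an energy here is an electronic energy at ωB97M-V/def2-TZVP on geometries from B3LYP-D3(BJ)/def2-SVP in the gas phase and a barrier is counted from the reactant at its lowest located minimum. For the whole step the calculation gives a reaction energy that comes to -40.7 kcal/mol in electronic energy between the reactant and the product, each at its lowest located minimum at ωB97M-V/def2-TZVP//B3LYP-D3(BJ)/def2-SVP in the gas phase.

How much does the surrounding medium change the climb? In the computed values, the barrier, counted from the reactant at its lowest located minimum, falls by 1.3 kcal/mol on the way from the gas phase into the SMD (solvation model based on density) continuum model of acetonitrile, at B3LYP-D3(BJ)/def2-SVP, in electronic energy. For the second medium, the barrier, counted from the reactant at its lowest located minimum, moves by 0.7 kcal/mol on the way from the gas phase into the SMD (solvation model based on density) continuum model of toluene, at B3LYP-D3(BJ)/def2-SVP, in electronic energy: the two values count as about the same.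

Now the height itself. One set of structures, the saddle point and the minima on both sides as optimised at B3LYP-D3(BJ)/def2-SVP, gives a barrier in electronic energy above the reactant at its lowest located minimum in the gas phase of 18.9 kcal/mol at B3LYP-D3(BJ)/def2-SVP, 20.8 kcal/mol at M06-2X/6-31G(d), 22.8 kcal/mol at M06-2X/def2-TZVP, 22.3 kcal/mol at ωB97X-D/def2-SVP and 22.9 kcal/mol at ωB97M-V/def2-TZVP. The blind forecast of 27.0 kcal/mol for the barrier in electronic energy above the reactant at its lowest located minimum at ωB97M-V/def2-TZVP//B3LYP-D3(BJ)/def2-SVP in the gas phase turned out 4.1 kcal/mol too high.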